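`C[Si](C)(C)C[N+:9]([C-:2](C)[CH:3]=[CH2:1])=[CH2:6]`

How far does the barrier of this ring closure move when the group on N9 changes from (trimethylsilyl)methyl to phenyl?

Let us put both reactions on the board. The first member is `C[Si](C)(C)C[N+:9]([C-:2](C)[CH:3]=[CH2:1])=[CH2:6]>>C[Si](C)(C)C[N:9]1[C:2](C)=[CH:3][CH2:1][CH2:6]1`, and the second is `C[C-:2]([CH:3]=[CH2:1])[N+:9](c1ccccc1)=[CH2:6]>>C[C:2]1=[CH:3][CH2:1][CH2:6][N:9]1c1ccccc1`. We read them the same way. C6 is the methylene end, joined to N9 by a double bond, and C1 is the terminal carbon of the double bond C3-C1. The new bond C6-C1 forms, and a ring closes through N9, C2, C3, C1 and C6. On the way, C2-C3 rises to a double bond, while C3-C1 and N9-C6 each drop to a single bond.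

We change one thing. The group that varies stands on N9, an atom that forms no new bond itself but sits next to C6, one of the two carbons that join. This leaves us with three questions. What happens to the barrier? What happens at the transition state, around C6-C1? And where does each step end?

We begin with the energies. The setting, unless another is named: electronic energy, ωB97M-V/def2-TZVP//B3LYP-D3(BJ)/def2-SVP, the gas phase, with a barrier measured from the reactant at its lowest located minimum. For the barrier, from the (trimethylsilyl)methyl member to the phenyl member the barrier in electronic energy above the reactant at its lowest located minimum at ωB97M-V/def2-TZVP//B3LYP-D3(BJ)/def2-SVP in the gas phase goes down by 1.5 kcal/mol, from 11.3 kcal/mol to 9.8 kcal/mol.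

Now we turn to the two transition states and read them side by side. By bond order is meant the Wiberg bond order in the IAO basis, by charge the IAO charge, at B3LYP-D3(BJ)/def2-SVP. We start with the bond being made, and with the two carbons it joins: the two members are about the same in the share of its change in bond order that C6-C1 has made, the charge on C6 and the charge on C1, all at the transition state. Where along the path do the two saddle points stand? In the calculation, the transition state is early in both members.

Then we go to the end of the step, with the ring closed: the reaction energy in electronic energy between the reactant and the product, each at its lowest located minimum at ωB97M-V/def2-TZVP//B3LYP-D3(BJ)/def2-SVP in the gas phase for the phenyl member, -46.8 kcal/mol, is lower than that for the (trimethylsilyl)methyl member, -43.5 kcal/mol.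

Let us close with the barriers at the geometry's own level: the barrier in electronic energy above the reactant at its lowest located minimum at B3LYP-D3(BJ)/def2-SVP in the gas phase for the (trimethylsilyl)methyl member, 12.9 kcal/mol, is higher than that for the phenyl member, 11.2 kcal/mol.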